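The forecaster pictured a closed loop as soon as it saw `N#CC[C@@H:7]([C:3]#[CH:1])[O:4][CH:5]=[CH2:2]` beside `N#CC[CH:7]=[C:3]=[CH:1][CH2:2][CH:5]=[O:4]`. It reasoned that O4, C7, C3 and C1 on one side and C5 and C2 on the other should line up as one cyclic array. To the forecaster the step would be a pericyclic shift in which cleavage and closure should go on side by side. The forecaster mistakenly thought that the oxygen should support positive character growing at the carbon it leaves (a departing oxygen withdraws electrons from that carbon rather than donating them), and it reasoned that the vinyl end would find only weak bonding to a linear alkyne carbon. From that the forecaster inferred a stretched carbon-oxygen contact and a still distant carbon-carbon contact at the saddle point. The cyano group was thought to sit too remote to alter the mechanism, though it might slow the departure of oxygen slightly. The forecaster argued that frozen rotors should add something to the free-energy cost. With both bond changes assumed to be under way to a like degree, the forecaster concluded that the saddle point should lie midway between the two sides.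

What can be read from the drawings alone? C2-C1 forms. O4-C7 breaks. C5-O4 rises to a double bond, and C7-C3 rises to a double bond as well. C2-C5 drops to a single bond. The alkyne carbons end as one arm of an allene, and the oxygen ends in an aldehyde. The drawings give no distances, and distances are what has to be known next.

How close have the two carbon ends come at the saddle point? The optimised structure has C2-C1 at 2.12 Å at the transition state, set against C2-C1 at 1.51 Å at the product end of the path. On that distance, the blind forecast of 2.20 Å for C2-C1 at the transition state came out 0.08 Å too long, which counts as a hit.

And how much has the ether bond stretched? It begins with O4-C7 at 1.42 Å at the reactant end of the path, and the saddle point shows O4-C7 at 1.71 Å at the transition state. The forecast of 1.95 Å for O4-C7 came out 0.24 Å too long.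

Is this really one saddle point of one motion? The frequency analysis yields a single imaginary frequency of 511i cm-1. Within that mode C2-C1 makes up 51% of the stretching of the two forming and breaking bonds in the imaginary mode, while O4-C7 makes up 49% of the stretching of the two forming and breaking bonds in the imaginary mode. As for the course of the path, the path has a single stage.

Lengths alone leave open how much bonding has changed hands, and for that a definition is needed: charges are IAO charges and bond orders are Wiberg bond orders in the IAO basis, at B3LYP-D3(BJ)/def2-SVP. By that measure the calculation finds a C2-C1 bond order of 0.37 at the transition state and an O4-C7 bond order of 0.58. The four bonds that only change order come with a C5-O4 bond order of 1.30, a C7-C3 bond order of 1.29 and a C2-C5 bond order of 1.51, and the former triple bond with a C3-C1 bond order of 2.43. Does charge pile up anywhere along the way? Oxygen carries -0.33 e on O4 at the reactant end of the path and -0.39 e on O4 at the transition state. Its carbon partner has 0.09 e on C7 at the reactant end of the path and 0.05 e on C7 at the transition state.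

Where, then, does the saddle point stand between the two ends? Measured as progress, C2-C1 has covered 37% of the way to its product bond order, and O4-C7 has covered 38% of the way to its product bond order. The two are tied by a synchronicity of 0.98 at the transition state. Regarding the position, the blind forecast that the transition state would be central does not hold: this is an early transition state.

What remains is the height of the climb and what lies beyond it. A convention comes before any energy: unless something else is named, an energy here is a free energy (harmonic, 1 M) at ωB97M-V/def2-TZVP on geometries from B3LYP-D3(BJ)/def2-SVP in the gas phase, and a barrier is counted from the reactant at its lowest located minimum. Across the whole step the computed balance is a reaction energy of -22.9 kcal/mol in free energy (harmonic, 1 M) between the separate, relaxed molecules of the two sides at ωB97M-V/def2-TZVP//B3LYP-D3(BJ)/def2-SVP in the gas phase. The climb itself comes out as a 29.9 kcal/mol barrier in free energy (harmonic, 1 M) above the reactant at its lowest located minimum at ωB97M-V/def2-TZVP//B3LYP-D3(BJ)/def2-SVP in the gas phase. For this last quantity, the blind forecast of 30.0 kcal/mol for the barrier in free energy (harmonic, 1 M) above the reactant at its lowest located minimum at ωB97M-V/def2-TZVP//B3LYP-D3(BJ)/def2-SVP in the gas phase came out 0.1 kcal/mol too high, which counts as a hit.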